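`C[C:4](=[S:8])[O:6][c:2]1ccccc1Oc1ccccc1>>C[C:4]([S:8][c:2]1ccccc1Oc1ccccc1)=[O:6]`

`C[C:4](=[S:8])[O:6][c:2]1ccccc1-c1ccc(Br)cc1>>C[C:4]([S:8][c:2]1ccccc1-c1ccc(Br)cc1)=[O:6]`

One class holds both reactions shown: taken from left to right as drawn, either one is a 1,3 shift of an aryl group from oxygen to sulfur in O-aryl thiono compounds.

Start with what the phenoxy member and the 4-bromophenyl member have in common: a methyl group on C4, a benzene ring that contains C2, and the same four atoms in play, C2, C4, O6 and S8. On the left-hand side of each reaction, C4 carries a double bond to S8, and O6 links C4 to the ring at C2. On the right-hand side, S8 is the link between C4 and C2, and O6 is a carbonyl oxygen on C4. The right-hand side therefore has a new bond, C2-S8, and the bond C2-O6 is gone. O6-C4 rises to a double bond, and C4-S8 drops to a single bond.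

The two members differ in one group on the ring that contains C2. The phenoxy member has a phenoxy group there: an oxygen linking that ring to a second benzene ring. The 4-bromophenyl member has a 4-bromophenyl group: a second benzene ring joined directly by a carbon-carbon bond, with bromine at the ring position opposite that link. In each member the group stands on the ring carbon next to C2, on the left-hand side and on the right-hand side alike. Its neighbouring substituent at C2 is O6 on the left-hand side and S8 on the right-hand side.

Neither the level nor the medium changes: each number is a reaction energy at B3LYP-D3(BJ)/def2-SVP in the gas phase; right-hand side less left-hand side, taken between the reactant and the product, each at its lowest located minimum: that is either member's reaction energy; the four numbers rest on the structures optimised at B3LYP-D3(BJ)/def2-SVP, on which the harmonic frequencies are computed at the same level; two reaction energies within 1.0 kcal/mol of each other are too close to call; otherwise the more negative one is named as the lower; zero-point correction means adding, for each molecule, the energy that its harmonic vibrations keep at absolute zero.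

In electronic energy the reaction energy of the phenoxy member is -11.9 kcal/mol and that of the 4-bromophenyl member -10.1 kcal/mol: a difference of 1.8 kcal/mol, and the phenoxy member lies lower.

For the reaction energy in the zero-point-corrected energy the calculation returns -12.6 kcal/mol for the phenoxy member and -10.8 kcal/mol for the 4-bromophenyl member; the phenoxy member's reaction energy is the lower of the two, by 1.8 kcal/mol.

The difference, the 4-bromophenyl member's reaction energy less the phenoxy member's, is what a formal exchange would cost or give: the 4-bromophenyl member's reaction forwards together with the phenoxy member's backwards.

Between electronic energy and the zero-point-corrected energy the shifts in reaction energy are -0.7 kcal/mol for the phenoxy member, -0.7 kcal/mol for the 4-bromophenyl member: the difference stays at +1.8 kcal/mol, the same to the tenth.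

Within the class (160 counted pairs from 145 reactions), a reaction energy shifts by 0.6 kcal/mol in the median, a difference by 0.1 kcal/mol (sizes only); eight in ten differences change by 0.1 kcal/mol at most; a lower member is named in electronic energy in 60 pairs; in the zero-point-corrected energy that member stays lower in 57, gives way in none, and the call is too close in 3; this pair was itself counted for the class.

Given a further pair from this class, the difference in electronic energy serves as the estimate in the zero-point-corrected energy, to within 0.1 kcal/mol eight times out of ten; in 57 of the 60 ranked pairs the lower member stays the same; a difference changes by 0.1 kcal/mol in the median, a reaction energy on its own shifts by 0.6 kcal/mol: at least twice as much; agreement between the two settings is counted; the accuracy of the harmonic treatment is a separate matter.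

The rule holds exactly here: the difference is the same to the tenth at both settings; the phenoxy member stays the lower member, in electronic energy and in the zero-point-corrected energy.

How often such an estimate holds was counted on some computed cases of the class; for further cases it may hold less often.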